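Nitrone and alkyne, notes for later. The nitrone is `CC(=O)/[CH:5]=[N+:7](/C)[O-:1]`: C5 carries an acetyl group and one hydrogen, N7 next to it carries a methyl group and the formal positive charge, and O1 sits on N7 with the formal negative charge. The alkyne is `c1cc([C:8]#[CH:6])ccn1`: C8 carries a pyridine ring, and C6 is the terminal carbon with its one hydrogen. The dipole offers two ends, C5 and O1, and the alkyne offers two carbons, C6 and C8. Two pairings are open.

Pairing one is the substituted carbon at oxygen path: `CC(=O)/[CH:5]=[N+:7](/C)[O-:1].c1cc([C:8]#[CH:6])ccn1>>CC(=O)[C@H:5]1[N:7](C)[O:1][C:8](c2ccncc2)=[CH:6]1`. Here C5-C6 forms and O1-C8 forms, which places the pyridine ring on the ring carbon bonded to O1. Pairing two is the substituted carbon at carbon path: `CC(=O)/[CH:5]=[N+:7](/C)[O-:1].c1cc([C:8]#[CH:6])ccn1>>CC(=O)[C@@H:5]1[N:7](C)[O:1][CH:6]=[C:8]1c1ccncc1`. Here C5-C8 forms and O1-C6 forms, which places the pyridine ring on the ring carbon bonded to C5, the carbon with the acetyl group. Either way a five-membered ring closes through O1, N7, C5 and the two alkyne carbons. In both drawings C5-N7 drops to a single bond, and the triple bond C6-C8 ends up double.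

From these structures the forecaster reasoned that C5 and the terminal C6 would carry the large orbital coefficients. It reasoned that matching those ends would give C5-C6, with O1 closing onto C8. It thought that the pyridine ring would stay away from the acetyl and methyl groups with C8 next to oxygen, and that the other pairing would put the ring directly beside the acetyl-bearing carbon. The forecaster expected that the substituted carbon at oxygen path would have the lower barrier.

Unless something else is named, barriers are counted from the separated molecules and given in electronic energy, in the gas phase, at ωB97M-V/def2-TZVP//B3LYP-D3(BJ)/def2-SVP. The blind forecast that the substituted carbon at oxygen path would have the lower barrier does not hold: the barrier in electronic energy above the separated molecules at ωB97M-V/def2-TZVP//B3LYP-D3(BJ)/def2-SVP in the gas phase on the substituted carbon at carbon path, 11.9 kcal/mol, and that on the substituted carbon at oxygen path, 11.2 kcal/mol, are about the same. The gap itself: the barrier in electronic energy above the separated molecules at ωB97M-V/def2-TZVP//B3LYP-D3(BJ)/def2-SVP in the gas phase of the substituted carbon at oxygen path and that of the substituted carbon at carbon path lie 0.7 kcal/mol apart, which counts as about the same. The substituted carbon at oxygen path and the substituted carbon at carbon path lie too close to name a winner.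

Now the saddle points. On both paths the reacting atoms form a ring of five atoms at the transition state, and the acetyl group on C5 is s-trans. For the numbers on these structures, charges are IAO charges and bond orders are Wiberg bond orders in the IAO basis, at B3LYP-D3(BJ)/def2-SVP. The transition state is early in both paths. Setting the two side by side, the two paths are about the same in the mean share of their change in bond order that the two forming bonds have made, the charge on C5 and the synchronicity, all at the transition state.

What remains to compare is the charge on O1 and on the two alkyne carbons. The charge on O1 at the transition state of the substituted carbon at carbon path, -0.38 e, is more positive than that at the transition state of the substituted carbon at oxygen path, -0.42 e. The alkyne carbons carry a charge of -0.24 e on C6 at the transition state of the substituted carbon at oxygen path and a charge of 0.01 e on C8. The same two atoms also carry a charge of -0.12 e on C6 at the transition state of the substituted carbon at carbon path and a charge of -0.09 e on C8.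

Next, the two products: the reaction energy in electronic energy between the separate, relaxed molecules of the two sides at ωB97M-V/def2-TZVP//B3LYP-D3(BJ)/def2-SVP in the gas phase on the substituted carbon at carbon path, -50.7 kcal/mol, and that on the substituted carbon at oxygen path, -51.3 kcal/mol, are about the same. Last, the barriers at the geometry's level: the barrier in electronic energy above the separated molecules at B3LYP-D3(BJ)/def2-SVP in the gas phase on the substituted carbon at carbon path, 7.7 kcal/mol, and that on the substituted carbon at oxygen path, 7.4 kcal/mol, are about the same.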